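Notes to self on a pair that differs in one group. Start from the drawing. The acetyl member is `C/[N+:2]([CH2-:6])=[CH:8]\[C:5](C)=O.CC[C:4]#[C:3]C>>CC[C:4]1=[C:3](C)[C@@H:8]([C:5](C)=O)[N:2](C)[CH2:6]1`. In `C/[N+:2]([CH2-:6])=[CH:8]\[C:5](C)=O`, N2 carries a methyl group, the methylene end C6 and a double bond to C8, and C8 carries the acetyl group through C5. The partner `CC[C:4]#[C:3]C` has the triple bond between C3 and C4, with a methyl group on C3 and an ethyl group on C4. The methyl member starts from `C/[N+:2]([CH2-:6])=[CH:8]\C` and meets that same partner. The one change is the group on C8: a methyl group stands where the acetyl group stood.

Two bonds form, C8-C3 and C6-C4, and a ring of five atoms closes through N2, C8, C3, C4 and C6. The changed group sits directly on C8, an atom that gains a bond. C6, on the other side of N2, carries two hydrogens and no substituent.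

Open questions, then. What does the swap on C8 do to the barrier? How far have the new bonds come at each saddle point, and how evenly? Where does the step end? What do the four carbons that join up carry in charge?

Energies now, and the convention for them: the level is ωB97M-V/def2-TZVP//B3LYP-D3(BJ)/def2-SVP in the gas phase, the energies are given in electronic energy and a barrier is counted from the separated molecules, unless something else is named. For the barrier, the calculation has it that going from the acetyl member to the methyl member lowers the barrier in electronic energy above the separated molecules at ωB97M-V/def2-TZVP//B3LYP-D3(BJ)/def2-SVP in the gas phase by 6.3 kcal/mol, from 7.5 kcal/mol to 1.2 kcal/mol.

On to the two transition states, and by bond order is meant the Wiberg bond order in the IAO basis, by charge the IAO charge, at B3LYP-D3(BJ)/def2-SVP. How far have C8-C3 and C6-C4 come at the saddle point? The mean share of their change in bond order that the two forming bonds have made at the transition state of the acetyl member, 25%, is larger than that at the transition state of the methyl member, 18%. The transition state is early in both members. And how evenly do those two bonds change? The synchronicity at the transition state of the methyl member, 0.95, is larger than that at the transition state of the acetyl member, 0.80, and at the transition state of the methyl member, C6-C4 and C8-C3 are about equally far along.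

As for where the step ends, the reaction energy in electronic energy between the separate, relaxed molecules of the two sides at ωB97M-V/def2-TZVP//B3LYP-D3(BJ)/def2-SVP in the gas phase for the acetyl member, -73.7 kcal/mol, is higher than that for the methyl member, -89.6 kcal/mol. A second pair of barrier values belongs in these notes, and the barrier in electronic energy above the separated molecules at B3LYP-D3(BJ)/def2-SVP in the gas phase for the acetyl member, 4.1 kcal/mol, is higher than that for the methyl member, -1.0 kcal/mol.

Last come the charges, bond by bond, beginning with C8-C3, the bond at the changed atom. At C8 itself, the charge on C8 at the transition state of the acetyl member, -0.19 e, is more negative than that at the transition state of the methyl member, -0.15 e. At the other end of that forming bond, the charge on C3 at the transition state of the acetyl member, -0.07 e, is more positive than that at the transition state of the methyl member, -0.10 e. Over to C6-C4, and on its C4 side, the charge on C4 at the transition state of the acetyl member, -0.09 e, and that at the transition state of the methyl member, -0.09 e, are about the same. At the methylene end, the charge on C6 at the transition state of the methyl member, -0.33 e, is more negative than that at the transition state of the acetyl member, -0.20 e.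

Does the charge on C6 at the transition state go along with the barrier here?

In this pair the lower barrier in electronic energy above the separated molecules at ωB97M-V/def2-TZVP//B3LYP-D3(BJ)/def2-SVP in the gas phase goes with the more negative charge on C6 at the transition state.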